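Which groups sit on the reacting atoms? That much can be read off the drawing: `C/[N+:3]([O-:2])=[CH:6]/C1CC1.C1CC1[C:5]#[CH:4]>>C[N:3]1[O:2][CH:4]=[C:5](C2CC2)[C@@H:6]1C1CC1`. In the nitrone `C/[N+:3]([O-:2])=[CH:6]/C1CC1`, N3 carries a methyl group and O2, with a formal positive charge on N3 and a formal negative charge on O2. C6, doubly bonded to N3, carries a cyclopropyl group and one hydrogen. In the alkyne `C1CC1[C:5]#[CH:4]`, C5 carries a cyclopropyl group of its own, and C4 is the bare terminal carbon with its hydrogen.

What has to be known next is which atoms can join. O2 and C6 must each reach one alkyne carbon, and there are two ways to pair them. On the substituted carbon at carbon path, C6-C5 and O2-C4 form, giving `C[N:3]1[O:2][CH:4]=[C:5](C2CC2)[C@@H:6]1C1CC1`. On the substituted carbon at oxygen path, C6-C4 and O2-C5 form, giving `C[N:3]1[O:2][C:5](C2CC2)=[CH:4][C@@H:6]1C1CC1`. Each product holds a ring of five atoms, and C6-N3 drops to a single bond and C4-C5 to a double bond on both paths. The drawings differ in one plain respect: the two cyclopropyl groups stand on neighbouring ring atoms C5 and C6 in the product of the substituted carbon at carbon path, while C4 lies between C5 and C6 in the other product.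

What could separate the two paths from the structures alone? The forecaster mistook C6 for the nucleophilic end, which in a nitrone is the oxygen, and reasoned on that premise that C4 would best accept attack by C6. The forecaster reasoned that the small oxygen would pair well with C5. The forecaster argued that the two cyclopropyl groups on C6 and C5 would get in each other's way on the substituted carbon at carbon path. The forecaster reasoned that the cyclopropyl group on C5 would stabilize partial positive character there. The forecaster expected that the substituted carbon at oxygen path would have the lower barrier. The forecaster judged that the margin would be clear.

The setting, unless another is named: electronic energy, ωB97M-V/def2-TZVP//B3LYP-D3(BJ)/def2-SVP, the gas phase, with a barrier measured from the separated molecules. The blind forecast that the substituted carbon at oxygen path would have the lower barrier holds: the barrier in electronic energy above the separated molecules at ωB97M-V/def2-TZVP//B3LYP-D3(BJ)/def2-SVP in the gas phase on the substituted carbon at oxygen path, 13.6 kcal/mol, is lower than that on the substituted carbon at carbon path, 15.3 kcal/mol. As for the size of the gap, the blind forecast of 2.5 kcal/mol for the gap by which the substituted carbon at oxygen path would lie below the other, both barriers taken in electronic energy above the separated molecules at ωB97M-V/def2-TZVP//B3LYP-D3(BJ)/def2-SVP in the gas phase, came out 0.8 kcal/mol too large, which counts as a hit.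

A sceptic wants to see the transition states themselves. In each, the reacting atoms form a ring of five atoms. How far have the new bonds come there? Bond orders are Wiberg bond orders in the IAO basis, at B3LYP-D3(BJ)/def2-SVP. C6-C5 has made 33% of its change in bond order at the transition state of the substituted carbon at carbon path, and O2-C4 has made 30% of its change in bond order. At the transition state of the substituted carbon at carbon path, C6-C5 and O2-C4 are about equally far along. For the rival path, C6-C4 has made 34% of its change in bond order at the transition state of the substituted carbon at oxygen path, and O2-C5 has made 27% of its change in bond order.

Which path does the calculation favour, then, and by what gap? The substituted carbon at oxygen path is favoured over the substituted carbon at carbon path, of the paths computed, and the barrier in electronic energy above the separated molecules at ωB97M-V/def2-TZVP//B3LYP-D3(BJ)/def2-SVP in the gas phase of the substituted carbon at oxygen path lies 1.7 kcal/mol below that of the substituted carbon at carbon path.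

Can that gap be traced to how far each path has travelled at its saddle point? The mean share of their change in bond order that the two forming bonds have made at the transition state of the substituted carbon at carbon path, 32%, and that at the transition state of the substituted carbon at oxygen path, 31%, are about the same, and the transition state is early in both paths. How evenly do the two forming bonds move on each path? The synchronicity at the transition state of the substituted carbon at carbon path, 0.96, is larger than that at the transition state of the substituted carbon at oxygen path, 0.89.

What of the products at the far end of each path? The reaction energy in electronic energy between the separate, relaxed molecules of the two sides at ωB97M-V/def2-TZVP//B3LYP-D3(BJ)/def2-SVP in the gas phase on the substituted carbon at carbon path, -48.5 kcal/mol, is higher than that on the substituted carbon at oxygen path, -50.3 kcal/mol.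

One doubt is left: how does the gap look with the method that produced the geometries? The barrier in electronic energy above the separated molecules at B3LYP-D3(BJ)/def2-SVP in the gas phase on the substituted carbon at carbon path, 10.7 kcal/mol, is higher than that on the substituted carbon at oxygen path, 9.2 kcal/mol.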